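How far has this step come at its transition state, and what does reaching that point cost?

The step as drawn is `FC(F)(F)[C:8](C(F)(F)F)=[O+:3][O-:5].C1COC(C[OH:6])O1>>FC(F)(F)[C:8](C(F)(F)F)([O:3][OH:5])[O:6]CC1OCCO1`.

As drawn, from left to right, this step is an addition of the O-H bond of a single water or alcohol molecule across a carbonyl oxide, computed in the gas phase.

Partner A is `[O-:5][O+:3]=[C:8](C(F)(F)F)C(F)(F)F`, which bears O3, O5 and C8, and partner B is `[OH:6]CC1OCCO1`, which bears H6 and O6.

Which bonds have to change? C8 bears two trifluoromethyl groups and is double-bonded to O3, which carries the positive formal charge. O5 is bonded to O3 alone and carries the negative one. In partner B, O6 bears H6 and is joined to a methylene group on a ring. That ring is five-membered and contains two oxygens. C8-O6 forms, O5-H6 forms and O6-H6 breaks, while C8-O3 drops to a single bond.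

How long are these bonds at the saddle point? The optimised structure has 1.99 Å for C8-O6 and 1.51 Å for O5-H6 and 1.06 Å for O6-H6 at the transition state. For comparison, the path starts with O6-H6 at 0.97 Å at the reactant end of the path. It ends with C8-O6 at 1.39 Å at the product end of the path and O5-H6 at 0.99 Å.

How far has the bond change gone? The charges are IAO charges and the bond orders are of Wiberg's kind, in the IAO basis, at B3LYP-D3(BJ)/def2-SVP. The three forming and breaking bonds have made 28% of their change in bond order on average at the transition state, and O5-H6 and O6-H6 are about equally far along at the transition state.

Where does that place the saddle point between the two ends? The transition state is early, and the path runs in one stage.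

Which partner gives up electrons on the way there? Partner B has given up 0.13 e of charge at the transition state.

What does it cost to bend each molecule into shape? Energies are given in electronic energy at ωB97X-D/def2-TZVP//B3LYP-D3(BJ)/def2-SVP in the gas phase and a barrier is counted from the separated molecules, unless something else is named. Partner A requires 18.2 kcal/mol of electronic energy to distort partner A into its transition-state shape at B3LYP-D3(BJ)/def2-SVP in the gas phase. Partner B requires 8.7 kcal/mol of electronic energy to distort partner B into its transition-state shape at B3LYP-D3(BJ)/def2-SVP in the gas phase. Against these costs stands an electronic interaction energy of -34.8 kcal/mol between the two distorted partners at the transition state at B3LYP-D3(BJ)/def2-SVP in the gas phase.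

How high is the barrier? The calculation gives a 2.2 kcal/mol barrier in electronic energy above the separated molecules at ωB97X-D/def2-TZVP//B3LYP-D3(BJ)/def2-SVP in the gas phase.

Where does the step end? It closes with a reaction energy that comes to -59.4 kcal/mol in electronic energy between the separate, relaxed molecules of the two sides at ωB97X-D/def2-TZVP//B3LYP-D3(BJ)/def2-SVP in the gas phase.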